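Notes to self on this step. What the forecaster could see: the structures, the bonds that change, the level, the medium and what was asked. What it could not see: any number of the calculation.

The reaction as drawn: `C[CH3:2].[H]/[N:8]=[N+:6](/C(=C)C)[C-:4]=C>>C=C(C)[N:6]([C:4](=C)[CH2:2]C)[NH2:8]`. Partner A is `[H]/[N:8]=[N+:6](\[C-:4]=C)C(=C)C`, which bears C4, N6 and N8, and partner B is `C[CH3:2]`, which bears C2 and H2. Reading the drawing: N6 carries the formal positive charge and is double-bonded to N8, while C4 carries the formal negative charge and is attached to N6. C2 is a methyl carbon of ethane, and H2 is one of its hydrogens. C2-C4 forms. N8-H2 forms as well. C2-H2 breaks. N6-N8 drops to a single bond.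

The forecaster reasoned that C4 would attack C2 and that N8 would take H2 as a proton, in one cyclic shift of six electrons. It argued that the carbon-hydrogen bond of ethane would be strong and unactivated. The forecaster thought that the groups on C4 and N6 would stabilize partner A and make it less reactive. The forecaster argued that C4 should also have to shed conjugation as the new bond formed. The forecaster concluded that the climb from the complex should be a hard one.

For the geometry, the forecaster expected N8 to pull strongly on H2, so C2-H2 should be clearly stretched. It expected C2-C4 to be still long and only partly formed. The forecaster judged that one bond largely broken and another partly built would make a central transition state.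

Now the energies. A note on bookkeeping first: barriers are counted from the complex of the two partners; unless something else is named they are given in electronic energy, in the gas phase, at ωB97M-V/def2-TZVP//B3LYP-D3(BJ)/def2-SVP. In the calculation, keeping the structures of the saddle point and of the minima on both sides as B3LYP-D3(BJ)/def2-SVP gave them, the barrier in electronic energy above the complex of the two partners in the gas phase is 29.1 kcal/mol at B3LYP-D3(BJ)/def2-SVP, 30.4 kcal/mol at M06-2X/def2-TZVP and 30.2 kcal/mol at ωB97M-V/def2-TZVP. The blind forecast of 45.0 kcal/mol for the barrier in electronic energy above the complex of the two partners at ωB97M-V/def2-TZVP//B3LYP-D3(BJ)/def2-SVP in the gas phase was 14.8 kcal/mol too high.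

Over the whole step the calculation returns a -58.5 kcal/mol reaction energy in electronic energy between the minima at the two ends of the path at ωB97M-V/def2-TZVP//B3LYP-D3(BJ)/def2-SVP in the gas phase.

What does it cost to bring each partner into its transition-state shape? The electronic distortion energy of partner B at B3LYP-D3(BJ)/def2-SVP in the gas phase, 24.8 kcal/mol, is larger than that of partner A, 20.4 kcal/mol. Set against that stands an electronic interaction energy of -20.4 kcal/mol between the two distorted partners at the transition state at B3LYP-D3(BJ)/def2-SVP in the gas phase. On the frontier orbitals, the gap from the HOMO of partner A to the LUMO of partner B at B3LYP-D3(BJ)/def2-SVP, 7.3 eV, and the gap from the HOMO of partner B to the LUMO of partner A at B3LYP-D3(BJ)/def2-SVP, 7.3 eV, are about the same.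

Next, the path and its geometry. The path has a single stage. For the bond being made between the two carbons, the product end has C2-C4 at 1.52 Å at the product end of the path, and the transition state has C2-C4 at 2.31 Å at the transition state. The forecast of 2.20 Å for C2-C4 was 0.11 Å too short, which counts as a hit.

On the breaking side, the reactant end has C2-H2 at 1.10 Å at the reactant end of the path, and the transition state has C2-H2 at 1.33 Å at the transition state. The forecast of 1.40 Å for C2-H2 was 0.07 Å too long, which counts as a hit.

The new bond to nitrogen comes in with N8-H2 at 1.38 Å, against N8-H2 at 1.02 Å at the product end of the path.

How far have the bonds come? By bond order is meant the Wiberg bond order in the IAO basis, by charge the IAO charge, at B3LYP-D3(BJ)/def2-SVP. The nitrogen-nitrogen link stands with a bond order of 1.12 for N6-N8 at the transition state. C2-C4 stands at 32% of its change in bond order, N8-H2 stands at 44% of its change in bond order and C2-H2 stands at 46% of its change in bond order. On average the three forming and breaking bonds stand at 41% of their change in bond order, and the calculation gives a synchronicity of 0.90 at the transition state. The blind forecast that the transition state would be central holds: the transition state is central.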